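Let us start at the board with what is drawn. The dipole `C=[NH+][CH2-]` meets the alkene `CC(C)=CC(=O)N(C)C`, giving the reaction `[CH2:6]=[NH+:3][CH2-:4].CN(C)C(=O)[CH:8]=[C:1](C)C>>CN(C)C(=O)[C@H:8]1[CH2:4][NH:3][CH2:6][C:1]1(C)C`. C1 carries two methyl groups. C8 carries the dimethylcarbamoyl group, and in the second member, `C[C:1](C)=[CH:8]C1CC1`, a cyclopropyl group stands in its place. C6-C1 and C4-C8 are the new bonds, and C1-C8 and C6-N3 drop to single bonds. The group we change sits directly on C8, an atom that gains a bond.

What would one expect from these structures alone? The forecaster reasoned that the dipole is an electron-rich partner, best matched to an alkene whose empty orbital is lowered by a conjugating acceptor. The dimethylcarbamoyl group should be such an acceptor, if a soft one for a tertiary amide. The cyclopropyl group should offer no such pull and would leave its alkene essentially unactivated. The forecaster concluded that the dimethylcarbamoyl member would have the lower barrier, and that the softness of a tertiary amide would limit the gap.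

Unless something else is named, barriers are counted from the separated molecules and given in electronic energy, in the gas phase, at ωB97M-V/def2-TZVP//B3LYP-D3(BJ)/def2-SVP. Taking the order of the two members: the blind forecast that the dimethylcarbamoyl member would have the lower barrier holds: the barrier in electronic energy above the separated molecules at ωB97M-V/def2-TZVP//B3LYP-D3(BJ)/def2-SVP in the gas phase for the cyclopropyl member, 4.6 kcal/mol, is higher than that for the dimethylcarbamoyl member, -5.2 kcal/mol. The blind forecast of 5.0 kcal/mol for the gap by which the dimethylcarbamoyl member would lie below the other, both barriers taken in electronic energy above the separated molecules at ωB97M-V/def2-TZVP//B3LYP-D3(BJ)/def2-SVP in the gas phase, came out 4.8 kcal/mol too small. In the calculation, the barrier in electronic energy above the separated molecules at ωB97M-V/def2-TZVP//B3LYP-D3(BJ)/def2-SVP in the gas phase of the cyclopropyl member lies 9.8 kcal/mol above that of the dimethylcarbamoyl member.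

Now we look at each saddle point, and the bond orders are of Wiberg's kind, in the IAO basis and the charges are IAO charges, at B3LYP-D3(BJ)/def2-SVP. The group stands on C8, and the bond to ask about is C4-C8. C4-C8 at the transition state of the dimethylcarbamoyl member, 2.70 Å, is longer than that bond at the transition state of the cyclopropyl member, 2.47 Å. The other new bond ends on C1, the carbon with the two methyl groups. C6-C1 at the transition state of the cyclopropyl member, 2.48 Å, is longer than that bond at the transition state of the dimethylcarbamoyl member, 2.39 Å. Let us set the two new bonds against each other inside one member at a time. C6-C1 at the transition state of the dimethylcarbamoyl member, 2.39 Å, is shorter than C4-C8, 2.70 Å. On the other side of the pair, C6-C1 at the transition state of the cyclopropyl member, 2.48 Å, and C4-C8, 2.47 Å, are about the same. Put in terms of progress, at the transition state of the cyclopropyl member, C4-C8 and C6-C1 are about equally far along. For the position along the path, the transition state is early in both members.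

Next we write the charges on the two alkene carbons on the board. The charge on C8 at the transition state of the cyclopropyl member, -0.17 e, is more positive than that at the transition state of the dimethylcarbamoyl member, -0.27 e. At the other alkene carbon, the charge on C1 at the transition state of the dimethylcarbamoyl member, 0.06 e, is more positive than that at the transition state of the cyclopropyl member, 0.00 e. Over on the dipole, the two members are about the same in the charge on C6 and the charge on C4, all at the transition state.

Where does the step end? The calculation gives a reaction energy of -72.0 kcal/mol in electronic energy between the separate, relaxed molecules of the two sides at ωB97M-V/def2-TZVP//B3LYP-D3(BJ)/def2-SVP in the gas phase for the dimethylcarbamoyl member. Beside it we write a reaction energy of -71.0 kcal/mol in electronic energy between the separate, relaxed molecules of the two sides at ωB97M-V/def2-TZVP//B3LYP-D3(BJ)/def2-SVP in the gas phase for the cyclopropyl member.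

Does the barrier go along with the C4-C8 distance at the transition state?

In this pair the lower barrier in electronic energy above the separated molecules at ωB97M-V/def2-TZVP//B3LYP-D3(BJ)/def2-SVP in the gas phase goes with the longer C4-C8 distance at the transition state.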